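The case is best read from the substituents. In `C[C@H:3]([NH:4][O:6]N)[C:7](N)=O`, C3 carries a methyl group and a hydrogen, and it is joined to N4 and to the carbonyl carbon C7 of a carboxamide group. N4 bears one hydrogen and is bonded to O6, and O6 in turn bears an amino group. The step as drawn is `C[C@@H:3]([C:7](N)=O)[NH:4][O:6]N>>[H]/[N:4]=[CH:3]/C.N[O:6][C:7](N)=O`, and its two products are `[H]/[N:4]=[CH:3]/C` and `N[O:6][C:7](N)=O`. C7-O6 forms, C3-C7 breaks and N4-O6 breaks, while C3-N4 rises to a double bond. The carboxamide group thus moves from C3 to O6.

The forecaster reasoned that the amino substituent would make O6 a good nucleophile toward C7. It reasoned that N4-O6 would be the weakest bond in the molecule and would stretch ahead of C3-C7. The forecaster expected C3-C7 to lag, and that bond should rupture only past the transition state. In the forecaster's view the path would run in two stages through one saddle point: loosening of the nitrogen-oxygen bond with capture of C7, then release of the carbon-carbon bond. The transition state should be central, sitting roughly midway. The forecaster reasoned that a four-membered cyclic array of C3, N4, O6 and C7 would demand distortion, and it judged the barrier from that distortion.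

As to the energies along this path, unless something else is named, an energy here is an electronic energy at B3LYP-D3(BJ)/def2-SVP in the gas phase, and a barrier is counted from the minimum at the reactant end of the path. Throughout, bond orders are Wiberg bond orders in the IAO basis. The three bonds to follow are C7-O6, C3-C7 and N4-O6.

Look at O6 and its two partners, N4 and C7: 24% into the stretch of the path in which the bonds change, the electronic energy at B3LYP-D3(BJ)/def2-SVP in the gas phase stands at 32.7 kcal/mol above the minimum at the reactant end of the path; C7-O6 is 2.14 Å long (bond order 0.09), C3-C7 is 1.60 Å long (0.87), N4-O6 is 1.85 Å long (0.69).

Where does the transition state lie? The transition state lies at 53% of the stretch of the path in which the bonds change. The blind forecast that the transition state would be central holds: the three forming and breaking bonds have made 48% of their change in bond order at the transition state, on average: by that measure (under 40% early, over 60% late) it is central; where it lies on the way, in per cent of the stretch, is another measure.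

The saddle point carries a barrier of 61.4 kcal/mol in electronic energy above the minimum at the reactant end of the path at ωB97M-V/def2-TZVP//B3LYP-D3(BJ)/def2-SVP in the gas phase. The climb to it comes out as a barrier of 51.1 kcal/mol in electronic energy above the minimum at the reactant end of the path at B3LYP-D3(BJ)/def2-SVP in the gas phase. The blind forecast of 38.0 kcal/mol for the barrier in electronic energy above the minimum at the reactant end of the path at B3LYP-D3(BJ)/def2-SVP in the gas phase came out 13.1 kcal/mol too low.

Do the three bonds change together or one after the other? The blind forecast that the path would run in two stages does not hold: along the path the bonds change in one stage. For the pair N4-O6 and C3-C7, the forecast that N4-O6 would change before C3-C7 along the path has the numbers leaning its way: they put N4-O6 ahead, though not by enough on every measure for a firm call. N4-O6 reaches half of its change at 47% of the stretch of the path in which the bonds change, and C3-C7 reaches half of its change at 53% of that stretch. For O6 and C7, C7-O6 reaches half of its change at 64% of that stretch. The forecast that O6 would capture C7 before the release of C3-C7 therefore does not hold.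

Past the saddle point the bond to look at is C3-C7: 75% into the stretch of the path in which the bonds change, the electronic energy at B3LYP-D3(BJ)/def2-SVP in the gas phase stands at 31.5 kcal/mol above the minimum at the reactant end of the path; C7-O6 is 1.73 Å long (bond order 0.66), C3-C7 is 2.30 Å long (0.09), N4-O6 is 2.15 Å long (0.09). At 75% of that stretch the path is not yet at its end: the energy there lies 65.4 kcal/mol above the minimum at the product end of the path. The calculation gives a -33.9 kcal/mol reaction energy in electronic energy between the minima at the two ends of the path at B3LYP-D3(BJ)/def2-SVP in the gas phase.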